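Every bond stays in place on both sides of the step, and each molecule ends as the same drawing it started from. The step, each time, is the passage of two linked aromatic rings through a common plane. We use one tool for everything on this board. Both geometries and energies come from a neural network potential named OrbMol v2.

We begin with `CC(N1C(N(CC1)CCN1CCC(CC1)c1[cH:7][n:1](-[c:5]2[cH:6]ccc[c:3]2F)[c:2]2c1ccc(C)[cH:8]2)=O)C`, molecule A. The axis N1-C5 ties the nitrogen of an indole to a fluorophenyl ring. A piperidine sits on the indole carbon beside C7, a chain of two methylene groups links its nitrogen to a cyclic urea with an isopropyl group, and a methyl group decorates the benzene ring of the indole, where H8 stands on the carbon beside C2. Next to the axis of molecule A, C3 bears a fluorine, C6 bears a hydrogen, C2 belongs to a fused ring and C7 bears a hydrogen. In the flat form of molecule A C2 lines up with C6, and C7 with C3.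

Next comes `[c:10]1(-[c:13]2[c:12]3n(C[C@H](C4CC4)N([CH2:15]3)C(=O)Nc3cc(F)c(c(c3)F)F)n[cH:14]2)[c:9](cc(F)c[cH:16]1)F`, molecule B. The axis C13-C10 joins a pyrazole carbon to a difluorophenyl ring. The pyrazole is fused through C12 to a second ring that holds a cyclopropyl group and a nitrogen of a urea whose other nitrogen bears a trifluorophenyl group, and H15 stands on the methylene group attached to C12. Around C13-C10 of molecule B, C9 bears a fluorine, C16 bears a hydrogen, C12 belongs to a fused ring and C14 bears a hydrogen. In the flat form of molecule B C12 lines up with C16, and C14 with C9.

Last we draw `Fc1c(-c2c3[n:22]([c:18]([cH:19]cc3)-[c:21]3[cH:23]cc(F)c[c:17]3F)[cH:24]cc2=O)c(cc(c1)C(=O)N)F`, molecule C. The axis C18-C21 joins a difluorophenyl ring to a fused bicyclic ketone at the carbon bonded to the ring-fusion nitrogen N22. The far ring of that bicycle carries a second fluorinated aryl group with a primary amide, and H24 stands on the carbon bonded to N22. Next to the axis of molecule C, C19 bears a hydrogen, N22 belongs to a fused ring, C23 bears a hydrogen and C17 bears a fluorine. Going through the plane brings N22 of molecule C past C23 and C19 past C17. The potential was trained to match ωB97M-V with def2-TZVPD.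

How do the three barriers rank? Gas-phase electronic energy is meant, measured from the first minimum. We start by writing down a barrier of 8.3 kcal/mol for molecule A. A single starting conformer stands behind each barrier. At the top of the barrier the angle between the two ring planes of molecule A comes to 7°; it is about 50° in the starting form and about 50° in the final form. At the top of the barrier, where C2 of molecule A meets C6, H8···H6 is down to 1.68 Å. The end minus the start of molecule A is 0.8 kcal/mol, too little to call one the lower.

Beside it we write a barrier of 2.7 kcal/mol for molecule B. The angle between the two ring planes of molecule B is about 50° in the starting form, 7° at the top of the barrier and about 35° in the final form. Where C12 of molecule B passes C16, the nearest approach is H15···H16 at 1.96 Å. The end minus the start of molecule B is 0.8 kcal/mol, too little to call one the lower.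

The third entry on the board is a barrier of 18.6 kcal/mol for molecule C. At the top of the barrier the angle between the two ring planes of molecule C comes to 21°; it is about 70° in the starting form and about 70° in the final form. Where N22 of molecule C passes C23, the nearest approach is H24···H23 at 1.75 Å. The end of molecule C lies at 0.1 kcal/mol against the start, which counts as level.

Now we can line them up. From the lowest barrier to the highest the order is molecule B, molecule A, molecule C. Each drawing carries its own rings and side chains. These are different molecules, so a gap in barrier need not come from the axis alone. One last note goes on the board. Each molecule has a single located transition state here, and more may exist.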